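Let us start with what is on the board: `O=[C:1]1[CH2:9][CH:7]=[C:3](c2ccoc2)[CH2:6][O:5]1`. The molecule has a six-membered ring. Going round it, C1 carries the carbonyl oxygen and is bonded to O5 on one side and to C9 on the other. C9 is a methylene group between C1 and C7. C7 bears one hydrogen and is joined by the ring double bond to C3. C3 carries the furan ring. C6 is a second methylene group, between C3 and O5. So O5 sits between the carbonyl carbon C1 and the methylene carbon C6, and the furan ring stands on the carbon next to C6.

On the right of the arrow we draw `O=[C:1]=[O:5]` and `[CH2:9]=[CH:7][C:3](=[CH2:6])c1ccoc1`. Comparing the two sides, C9-C1 breaks and C6-O5 breaks. C9-C7 rises to a double bond, C3-C6 rises to a double bond and O5-C1 rises to a double bond. C7-C3 drops to a single bond. C1 leaves with both its oxygens, and the four carbons C9, C7, C3 and C6 remain as a chain with the furan ring on C3.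

The step drawn here, read from left to right, is a retro-hetero-Diels-Alder loss of carbon dioxide from a 3,6-dihydro-2-pyranone to a diene.

From these structures alone, what would one expect? The forecaster reasoned that the step would run through a single transition state with no intermediate, and it concluded that the path would have one stage. It thought that the two breaking bonds would behave differently. The forecaster pictured positive character developing on C6. The forecaster mistakenly thought that this character would spread through C3 into the furan ring, which it expected to donate strongly; in fact C3 is the middle carbon of the allyl unit, so the charge is shared with C7 and not with the furan. The forecaster supposed that cleavage of C9-C1 would put negative character on the carboxyl fragment (probably a mistake, since that character comes from cleavage of C6-O5), but it expected no extra help there from the substituents. The forecaster concluded that C6-O5 would stretch and largely break ahead of C9-C1. The forecaster expected a reaction energy close to balance, so the transition state should sit near the middle of the path. The forecaster reasoned that six bond changes at once would have to be paid for in one barrier, and it guessed a single figure for that barrier.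

Now we follow the atoms along the path. Unless something else is named, an energy here is an electronic energy at B3LYP-D3(BJ)/def2-SVP in the gas phase, and a barrier is counted from the minimum at the reactant end of the path. Bond orders are Wiberg bond orders in the IAO basis. The bonds to keep our eyes on are the two that break. We put C9-C1 and C6-O5 on the board, and at 3% of the stretch of the path in which the bonds change the electronic energy at B3LYP-D3(BJ)/def2-SVP in the gas phase is 12.4 kcal/mol above the minimum at the reactant end of the path, with C9-C1 at 1.53 Å (bond order 0.94), C6-O5 at 1.61 Å (0.85).

What do the two breaking bonds look like at the transition state? The transition state lies at 52% of the stretch of the path in which the bonds change. At 52% of the stretch of the path in which the bonds change the electronic energy at B3LYP-D3(BJ)/def2-SVP in the gas phase is 41.1 kcal/mol above the minimum at the reactant end of the path, with C9-C1 at 1.79 Å (bond order 0.59), C6-O5 at 2.16 Å (0.30). Now the position of the saddle point: the blind forecast that the transition state would be central holds: judged by how far the bond changes have come, the transition state is central.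

How high does the energy stand there? The climb comes out as a barrier of 41.1 kcal/mol in electronic energy above the minimum at the reactant end of the path at B3LYP-D3(BJ)/def2-SVP in the gas phase. Beside it stands a barrier of 46.2 kcal/mol in electronic energy above the minimum at the reactant end of the path at ωB97M-V/def2-TZVP//B3LYP-D3(BJ)/def2-SVP in the gas phase. The blind forecast of 40.0 kcal/mol for the barrier in electronic energy above the minimum at the reactant end of the path at B3LYP-D3(BJ)/def2-SVP in the gas phase was 1.1 kcal/mol too low, which counts as a hit.

Do the two breaking bonds change together or one after the other? C6-O5 reaches half of its change at 42% of the stretch of the path in which the bonds change. C9-C1 reaches half of its change at 59% of that stretch. At the transition state, C9-C1 is less advanced than C6-O5. The blind forecast that C6-O5 would change before C9-C1 along the path holds: along the path C9-C1 lags behind C6-O5. For the shape of the path, the forecast that the path would run in one stage holds: along the path the bonds change in one stage.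

Next we look past the saddle point, and at 97% of the stretch of the path in which the bonds change the electronic energy at B3LYP-D3(BJ)/def2-SVP in the gas phase is 19.2 kcal/mol above the minimum at the reactant end of the path, with C9-C1 at 2.33 Å (bond order 0.09), C6-O5 at 2.45 Å (0.03). The point at 97% of that stretch is not the path's end: its energy stands 19.4 kcal/mol above the minimum at the product end of the path. The step has a -0.2 kcal/mol reaction energy in electronic energy between the minima at the two ends of the path at B3LYP-D3(BJ)/def2-SVP in the gas phase.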